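`[CH:8]#[N+:5][O-:7].O=C(OCc1ccccc1)[CH:9]=[CH2:4]`

Two bonds have to be made, C8-C9 and O7-C4, in `[CH:8]#[N+:5][O-:7].O=C(OCc1ccccc1)[CH:9]=[CH2:4]>>O=C(OCc1ccccc1)[C@@H:9]1[CH:8]=[N:5][O:7][CH2:4]1`. Nothing has to be broken outright: C8-N5 goes from a triple bond in the drawing to a double bond, and C9-C4 drops to a single bond. As drawn, from left to right, this step is a 1,3-dipolar cycloaddition of a nitrile oxide to an alkene.

In the nitrile oxide `[CH:8]#[N+:5][O-:7]`, C8 carries one hydrogen, N5 the formal positive charge and O7 the formal negative charge. In the alkene `[CH2:4]=[CH:9]C(=O)OCc1ccccc1`, C9 carries the benzyl ester group and C4 is the methylene end. The new bonds join C8 to C9 and O7 to C4, so a ring of five atoms closes in `O=C(OCc1ccccc1)[C@@H:9]1[CH:8]=[N:5][O:7][CH2:4]1`, running C9, C8, N5, O7, C4 and back to C9. In that ring the ester group stands on C9, next to C8, and C4 lies between C9 and O7. Both formal charges are gone from the drawing of the ring, and C9 is drawn as a stereocentre. None of the bonds of the ester group is drawn differently on the two sides. The transition state in the calculation has the s-trans shape at the carbonyl group on C9.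

Two conventions apply from here on. What follows is electronic energy at B3LYP-D3(BJ)/def2-SVP in the gas phase wherever nothing else is named, with each barrier counted from the complex of the two partners. Throughout, by bond order is meant the Wiberg bond order in the IAO basis.

The atoms to look at are C8 with C9, and O7 with C4. 4% into the stretch of the path in which the bonds change, the electronic energy at B3LYP-D3(BJ)/def2-SVP in the gas phase stands at 8.0 kcal/mol above the complex of the two partners; C8-C9 is 2.62 Å long (bond order 0.05), O7-C4 is 2.49 Å long (0.07).

Where does the transition state lie? The transition state lies at 38% of the stretch of the path in which the bonds change. How high is it? The calculation arrives at a barrier in electronic energy above the complex of the two partners at B3LYP-D3(BJ)/def2-SVP in the gas phase that comes to 15.7 kcal/mol, and beside it stands a barrier in electronic energy above the complex of the two partners at ωB97M-V/def2-TZVP//B3LYP-D3(BJ)/def2-SVP in the gas phase that comes to 18.0 kcal/mol. How far have the changing bonds come at that point? Judged by how far the bond changes have come at the transition state, 30% on average (under 40% early, over 60% late), the transition state is early; the per cent of the stretch says where it lies on the way, which is another measure. Along the path the bonds change in one stage.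

Beyond the transition state, C8-C9 and O7-C4 are again the bonds to look at. 48% into the stretch of the path in which the bonds change, the electronic energy at B3LYP-D3(BJ)/def2-SVP in the gas phase stands at 14.3 kcal/mol above the complex of the two partners; C8-C9 is 2.08 Å long (bond order 0.45), O7-C4 is 2.12 Å long (0.40). The point at 48% of that stretch is not the path's end: its energy stands 45.7 kcal/mol above the minimum at the product end of the path. For the step as a whole, the calculation gives a -31.4 kcal/mol reaction energy in electronic energy between the minima at the two ends of the path at B3LYP-D3(BJ)/def2-SVP in the gas phase. B3LYP-D3(BJ)/def2-SVP puts this step's reaction energy too high: on the same geometries ωB97M-V/def2-TZVP gives -38.8 kcal/mol.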